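A nitro group and a methoxymethyl group share one ring carbon in the step as drawn: `CO[CH2:2][C:8]1([N+:9](=[O:6])[O-:4])CCCCCC1>>CO[CH:2]=[C:8]1CCCCCC1.[N:9](=[O:6])[OH:4]`. As drawn, from left to right, this step is a five-centre loss of nitrous acid from a nitroalkane. The left side holds a single molecule, `CO[CH2:2][C:8]1([N+:9](=[O:6])[O-:4])CCCCCC1`, a nitroalkane built on a seven-membered carbon ring. C8 is the ring carbon that bears the nitro group through N9; beside its two ring neighbours, its remaining partner is C2. C2 is a methylene carbon carrying H2, another hydrogen and the methoxy oxygen. Within the nitro group, N9 has a formal positive charge, O6 is drawn with a double bond to N9, and O4 is drawn with a single bond and a formal negative charge. The right side holds two molecules. One is `CO[CH:2]=[C:8]1CCCCCC1`, an alkene with the methoxy oxygen on C2 and the ring on C8. The other is `[O:6]=[N:9][OH:4]`, nitrous acid, in which N9 and O4 have no formal charge. H2 passes from C2 to O4: H2-C2 breaks and H2-O4 forms. C8-N9 breaks, and C2-C8 rises to a double bond. All energies are electronic energies in the gas phase; a reaction energy is the difference between the separate, relaxed molecules of the two sides; one set of geometries, optimised at B3LYP-D3(BJ)/def2-SVP, serves both levels. This step's reaction energy reads 23.2 kcal/mol at B3LYP-D3(BJ)/def2-SVP and 16.7 kcal/mol at B3LYP-D3(BJ)/def2-TZVP: a shift of -6.5 kcal/mol. For this class (66 counted steps), the median shift is -6.1 kcal/mol, with eight of ten between -7.0 kcal/mol and -5.4 kcal/mol; this step is among those counted and lies inside that span. Given a further step of the class, the reaction energy at B3LYP-D3(BJ)/def2-TZVP is estimated as the one at B3LYP-D3(BJ)/def2-SVP less 6.1 kcal/mol; the margin is 0.9 kcal/mol, that span's farthest reach from its median; that margin is on the change of level alone. On this step: 23.2 kcal/mol less 6.1 kcal/mol gives 17.1 kcal/mol; at B3LYP-D3(BJ)/def2-TZVP the calculation gives 16.7 kcal/mol, a gap of 0.4 kcal/mol, inside the margin.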